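`C[Si:6](C)(C)[CH2:5][C:1](C1CC1)=[O:7]>>C[Si:6](C)(C)[O:7][C:1](C1CC1)=[CH2:5]`

`CC(=O)OC[C:1](=[O:7])[CH2:5][Si:6](C)(C)C>>CC(=O)OC[C:1]([O:7][Si:6](C)(C)C)=[CH2:5]`

The two reactions drawn here belong to one class: read from left to right, each is a 1,3-shift of a silyl group from carbon to oxygen.

The single change between the two structures is the group on C1. The cyclopropyl member has a three-membered carbon ring at that position, attached through one ring carbon. The acetoxymethyl member has a methylene carbon there instead, and this carbon carries the single-bonded oxygen of an acetate ester.

The rest of the starting material is common to both. Each molecule is a ketone: C1 is double-bonded to O7 and single-bonded to C5, a methylene carbon, and C5 holds a trimethylsilyl group through Si6.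

The bond work is also the same in both reactions. Si6-O7 forms and Si6-C5 breaks. C1-O7 drops to a single bond, and C5-C1 rises to a double bond.

The changed group is therefore bonded directly to C1, the central atom of the chain C5-C1-O7. Silicon neither leaves nor arrives at C1, but both of its bonds in that chain change. No bond inside the changed group forms or breaks.

Each product is a silyl enol ether: C1 carries the unchanged group from its starting material, a double bond to the end methylene C5, and O7, which now holds the trimethylsilyl group.

The two barriers have the same kind of zero: the reactant at its lowest located minimum; one set of geometries, from B3LYP-D3(BJ)/def2-SVP, serves both kinds of energy, and the harmonic frequencies come from there too; every barrier below is computed at B3LYP-D3(BJ)/def2-SVP in the gas phase; two barriers that lie 1.0 kcal/mol or less apart count as too close to call; a free energy here means 298.15 K and an ideal gas at 1 atm for every molecule.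

The barriers in electronic energy are 34.1 kcal/mol for the cyclopropyl member and 38.0 kcal/mol for the acetoxymethyl member, a gap of 3.9 kcal/mol with the cyclopropyl member as the lower.

In free energy one finds a barrier of 34.3 kcal/mol for the cyclopropyl member and of 36.8 kcal/mol for the acetoxymethyl member; between the two lies a gap of 2.5 kcal/mol, the cyclopropyl member being the lower.

Going from electronic energy to free energy, the barrier of the cyclopropyl member moves by +0.2 kcal/mol, that of the acetoxymethyl member by -1.2 kcal/mol: the gap (the acetoxymethyl member's barrier less the cyclopropyl member's) goes from +3.9 kcal/mol to +2.5 kcal/mol and so moves by 1.4 kcal/mol.

Taking the counted pairs of the class together, 196 pairs of 185 reactions, the median size of a barrier's move is 0.4 kcal/mol, that of a gap's move 0.5 kcal/mol; 0.9 kcal/mol or less is the move of eight gaps in ten; where the gap is called in electronic energy, in 127 pairs, the order holds in free energy in 105, turns in none and is too close to call in 22; this pair is one of those counted.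

As for a further pair of this class, the gap in free energy is estimated as the gap in electronic energy, plus or minus 0.9 kcal/mol in eight cases of ten; the barriers themselves move no further in this class: 0.4 kcal/mol in the median against 0.5 kcal/mol; how true the harmonic treatment is lies outside these numbers.

This pair's gap moves by 1.4 kcal/mol, beyond the allowance of 0.9 kcal/mol; the order of the two holds, with the cyclopropyl member the lower in electronic energy as in free energy.

How often such an estimate holds was counted on some computed cases of the class; for further cases it may hold less often.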